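At the reactant end I have two molecules on the table and no new bond between them. One is the aryl azide `[N-:8]=[N+:7]=[N:1]c1c(F)c(F)c(F)c(F)c1F`: a benzene ring carrying five fluorines, with the azide chain on the sixth ring carbon. Reading out from the ring, the chain runs N1, N7, N8, so N1 is the nitrogen on the ring and N8 is the terminal one. The other is `[CH2:9]=[C:4](C)[N+](=O)[O-]`, a three-carbon alkene. Its C4 carries a methyl group and a nitro group, and its C9 is the bare methylene end of the double bond.

The product tells me what has to happen. `C[C@:4]1([N+](=O)[O-])[CH2:9][N:1](c2c(F)c(F)c(F)c(F)c2F)[N:7]=[N:8]1` holds a ring of five atoms: C4, N8, N7, N1 and C9 in that order, with the aryl group on N1 and the methyl and nitro groups on C4. This is a plain addition: every atom of the two starting molecules ends up in the product, and nothing leaves. Two bonds form, N1-C9 and N8-C4. N1-N7 drops to a single bond, and C9-C4 drops to a single bond. Between N7 and N8 the drawing shows a double bond on both sides of the arrow. The drawing therefore ties the ring nitrogen to the methylene end, and the terminal nitrogen to the carbon with the nitro group.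

That leaves three things I want to know. How high is the climb? Where along the path does the top lie? And do N1-C9 and N8-C4 change together, or one after the other?

Two conventions come with the numbers. Energies are given in electronic energy at B3LYP-D3(BJ)/def2-SVP in the gas phase, unless something else is named, and a barrier is counted from the complex of the two partners. The charges are IAO charges and the bond orders are of Wiberg's kind, in the IAO basis.

The place to start looking is the pair of gaps that the new bonds have to span, from N1 to C9 and from N8 to C4. 1% into the stretch of the path in which the bonds change, the electronic energy at B3LYP-D3(BJ)/def2-SVP in the gas phase stands at 9.2 kcal/mol above the complex of the two partners; N1-C9 is 2.46 Å long (bond order 0.07), N8-C4 is 2.67 Å long (0.04).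

Next comes the top of the path, the transition state itself, and the question of where it sits. The transition state comes at 44% of the stretch of the path in which the bonds change, and judged by how far the bond changes have come, the transition state is early. What does that top cost me? The calculation has a barrier of 18.8 kcal/mol in electronic energy above the complex of the two partners at B3LYP-D3(BJ)/def2-SVP in the gas phase. The second figure for the same summit is a barrier of 22.3 kcal/mol in electronic energy above the complex of the two partners at ωB97M-V/def2-TZVP//B3LYP-D3(BJ)/def2-SVP in the gas phase.

Now the question of order, which for a chemist comes down to this: is one end of the azide tied down while the other end stays free? Along the path the bonds change in one stage. For each new bond taken alone, N1-C9 reaches half of its change at 52% of the stretch of the path in which the bonds change, and N8-C4 reaches half of its change at 58% of that stretch.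

One more look at the same two distances, now on the product side of the summit, and at the energy there. 77% into the stretch of the path in which the bonds change, the electronic energy at B3LYP-D3(BJ)/def2-SVP in the gas phase stands at 5.2 kcal/mol above the complex of the two partners; N1-C9 is 1.70 Å long (bond order 0.78), N8-C4 is 1.86 Å long (0.70).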